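`[H]/N=C1\O[C@@H](C)[O:1][CH2:6]1`

The reacting carbon C6 is a ring methylene: it carries H6a and H6b, and its neighbours are O1 on one side and the ring carbon bearing the imine group on the other. The step as drawn is `[H]/N=C1\O[C@@H](C)[O:1][CH2:6]1>>[H]/N=C1\O[C@@H](C)[O+:1]=[C-:6]1.[H][H]`. In this step, as in every member of its class, a hydrogen-hydrogen bond forms, two carbon-hydrogen bonds break and a carbon-oxygen single bond becomes a double bond; the members are steps that start from one molecule, all from two public data sets and recomputed here. The sorting looks at the changing bonds and at which of them share an atom, at nothing beyond in the molecule; the members hold up to 8 non-hydrogen atoms.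

The reactant, `[H]/N=C1/[CH2:6][O:1][C@H](C)O1`, is a neutral five-membered ring of three carbons and two oxygens. O1 also binds the ring carbon that carries a methyl group and a hydrogen, and this carbon is a stereocentre. The second ring oxygen links that same carbon to the imine carbon. The imine group has a carbon-nitrogen double bond, with a hydrogen on its nitrogen. In the step, H6a and H6b leave C6 as one molecule, dihydrogen, `[H][H]`: the C6-H6a and C6-H6b bonds break and the new H6a-H6b bond forms. At the saddle point C6, H6a and H6b form a three-membered ring, and O1 lies outside it. In the product `[H]/N=C1/[C-:6]=[O+:1][C@H](C)O1`, O1-C6 rises to a double bond, O1 bears a formal positive charge, and C6, stripped of its hydrogens, bears a formal negative charge.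

Measured from the minimum at the reactant end of the path, the two barriers share one level, B3LYP-D3(BJ)/def2-SVP in the gas phase, which also gave geometries and harmonic frequencies; in this class one molecule passes through the saddle point. The zero-point energy is the vibrational energy left at absolute zero; the saddle point's share less the starting point's is added to the electronic barrier. This step has an electronic barrier of 87.5 kcal/mol; with zero-point energy it stands at 80.9 kcal/mol: a correction of -6.6 kcal/mol. 64 of this class's steps give a median correction of -6.6 kcal/mol; their middle four fifths span -7.0 kcal/mol to -6.3 kcal/mol; the step told here lies inside that range. A margin of 0.4 kcal/mol around the electronic barrier less 6.6 kcal/mol took in at least four in five of these steps: keep it for a further step. 87.5 kcal/mol less 6.6 kcal/mol leaves 80.9 kcal/mol; computed: 80.9 kcal/mol; the gap, 0.0 kcal/mol, lies inside the margin.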